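How high is the barrier of the step `CC(C)c1cccc[n:5]1.C=C[CH2:4][Br:1]>>C=C[CH2:4][n+:5]1ccccc1C(C)C.[Br-:1]`, and what exactly does that number stand for?

In `CC(C)c1cccc[n:5]1` the ring nitrogen N5 has an isopropyl group on the neighbouring ring carbon. In `C=C[CH2:4][Br:1]` the methylene carbon C4 bears Br1 on one side and a vinyl group on the other. N5-C4 forms and C4-Br1 breaks, so the neutral pair gives `C=C[CH2:4][n+:5]1ccccc1C(C)C`, a cation with N5 in the ring, and the anion `[Br-]`.

As drawn, from left to right, this step is a Menshutkin-type alkylation of an azine at nitrogen by an alkyl halide.

The forecaster pictured a single backside displacement of bromide by N5. It reasoned that the vinyl group on C4 should ease this displacement, and that bromide should leave readily. It reasoned that the isopropyl group next to N5 should hinder the approach and add to the barrier. The forecaster expected the surrounding medium to favour the separation of charge. It expected the separated ions to lie below the neutral reactants. It thought the isopropyl group would trim that gain.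

A number now has to be fixed, and with it a convention. What follows is electronic energy at ωB97M-V/def2-TZVP on geometries from B3LYP-D3(BJ)/ma-def2-SVP (with p functions on hydrogen) in a conductor-like polarizable continuum model of acetonitrile wherever nothing else is named, with each barrier counted from the separated molecules; the geometries were optimised in that medium too.

For the saddle point of this step the calculation finds a barrier in electronic energy above the separated molecules at ωB97M-V/def2-TZVP//B3LYP-D3(BJ)/ma-def2-SVP (with p functions on hydrogen) in a conductor-like polarizable continuum model of acetonitrile that comes to 15.1 kcal/mol. As to the height of this saddle point, the blind forecast of 22.0 kcal/mol for the barrier in electronic energy above the separated molecules at ωB97M-V/def2-TZVP//B3LYP-D3(BJ)/ma-def2-SVP (with p functions on hydrogen) in a conductor-like polarizable continuum model of acetonitrile lies 6.9 kcal/mol over the calculated value.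

With the first correction the saddle point stands at a barrier in electronic energy with zero-point energy above the separated molecules at ωB97M-V/def2-TZVP//B3LYP-D3(BJ)/ma-def2-SVP (with p functions on hydrogen) in a conductor-like polarizable continuum model of acetonitrile that comes to 15.8 kcal/mol. Going from electronic energy to electronic energy with zero-point energy at B3LYP-D3(BJ)/ma-def2-SVP (with p functions on hydrogen) in a conductor-like polarizable continuum model of acetonitrile moves the barrier, counted from the separated molecules, by 0.7 kcal/mol, which counts as about the same.

The enthalpy of activation is the heat content of the saddle point minus that of the separated reactants, with vibrational, rotational and translational energy and the pressure-volume term included. For this quantity the step has a barrier in enthalpy above the separated molecules at ωB97M-V/def2-TZVP//B3LYP-D3(BJ)/ma-def2-SVP (with p functions on hydrogen) in a conductor-like polarizable continuum model of acetonitrile that comes to 16.0 kcal/mol. Going from electronic energy to enthalpy at B3LYP-D3(BJ)/ma-def2-SVP (with p functions on hydrogen) in a conductor-like polarizable continuum model of acetonitrile moves the barrier, counted from the separated molecules, by 0.9 kcal/mol, which counts as about the same.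

Free energy comes next, first in the plain harmonic treatment. That treatment yields a barrier in free energy (harmonic, 1 atm) above the separated molecules at ωB97M-V/def2-TZVP//B3LYP-D3(BJ)/ma-def2-SVP (with p functions on hydrogen) in a conductor-like polarizable continuum model of acetonitrile that comes to 27.1 kcal/mol. Going from electronic energy to free energy (harmonic, 1 atm) at B3LYP-D3(BJ)/ma-def2-SVP (with p functions on hydrogen) in a conductor-like polarizable continuum model of acetonitrile raises the barrier, counted from the separated molecules, by 12.0 kcal/mol.

The treatment of low modes is the next choice. With low modes after Grimme the step has a barrier in free energy (low modes after Grimme, 1 atm) above the separated molecules at ωB97M-V/def2-TZVP//B3LYP-D3(BJ)/ma-def2-SVP (with p functions on hydrogen) in a conductor-like polarizable continuum model of acetonitrile that comes to 28.4 kcal/mol. Going from electronic energy to free energy (low modes after Grimme, 1 atm) at B3LYP-D3(BJ)/ma-def2-SVP (with p functions on hydrogen) in a conductor-like polarizable continuum model of acetonitrile raises the barrier, counted from the separated molecules, by 13.3 kcal/mol.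

The standard state is the remaining choice within free energy. The harmonic treatment then yields a barrier in free energy (harmonic, 1 M) above the separated molecules at ωB97M-V/def2-TZVP//B3LYP-D3(BJ)/ma-def2-SVP (with p functions on hydrogen) in a conductor-like polarizable continuum model of acetonitrile that comes to 25.2 kcal/mol. Going from electronic energy to free energy (harmonic, 1 M) at B3LYP-D3(BJ)/ma-def2-SVP (with p functions on hydrogen) in a conductor-like polarizable continuum model of acetonitrile raises the barrier, counted from the separated molecules, by 10.1 kcal/mol. Low modes after Grimme give a barrier in free energy (low modes after Grimme, 1 M) above the separated molecules at ωB97M-V/def2-TZVP//B3LYP-D3(BJ)/ma-def2-SVP (with p functions on hydrogen) in a conductor-like polarizable continuum model of acetonitrile that comes to 26.5 kcal/mol. Going from electronic energy to free energy (low modes after Grimme, 1 M) at B3LYP-D3(BJ)/ma-def2-SVP (with p functions on hydrogen) in a conductor-like polarizable continuum model of acetonitrile raises the barrier, counted from the separated molecules, by 11.4 kcal/mol.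

The other variable in the answer is the level of theory. Keeping the structures of the saddle point and of the minima on both sides as B3LYP-D3(BJ)/ma-def2-SVP (with p functions on hydrogen) gave them, the barrier in electronic energy above the separated molecules in a conductor-like polarizable continuum model of acetonitrile is 6.8 kcal/mol at B3LYP-D3(BJ)/ma-def2-SVP (with p functions on hydrogen), 12.5 kcal/mol at PBE0-D3(BJ)/def2-TZVP, 14.5 kcal/mol at ωB97X-D/def2-TZVP and 15.1 kcal/mol at ωB97M-V/def2-TZVP.

The step leads on to the cation and bromide. The path closes with a reaction energy of -18.0 kcal/mol in electronic energy between the minima at the two ends of the path at ωB97M-V/def2-TZVP//B3LYP-D3(BJ)/ma-def2-SVP (with p functions on hydrogen) in a conductor-like polarizable continuum model of acetonitrile. The geometry's own level gives a reaction energy of -21.3 kcal/mol in electronic energy between the minima at the two ends of the path at B3LYP-D3(BJ)/ma-def2-SVP (with p functions on hydrogen) in a conductor-like polarizable continuum model of acetonitrile. The separate molecules show a reaction energy of -17.3 kcal/mol in electronic energy between the separate, relaxed molecules of the two sides at ωB97M-V/def2-TZVP//B3LYP-D3(BJ)/ma-def2-SVP (with p functions on hydrogen) in a conductor-like polarizable continuum model of acetonitrile. The blind forecast of -8.0 kcal/mol for the reaction energy in electronic energy between the separate, relaxed molecules of the two sides at ωB97M-V/def2-TZVP//B3LYP-D3(BJ)/ma-def2-SVP (with p functions on hydrogen) in a conductor-like polarizable continuum model of acetonitrile lies 9.3 kcal/mol over the calculated value.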